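What has to change for `N/[CH:3]=[C:6](\[NH2:8])C[CH:5]=[C:1]=[O:4]` to become `N[C@@H:3]1[C:6](=[NH2+:8])C[CH:5]=[C:1]1[O-:4]`? Only one bond is new: C3-C1 forms, joining the carbon that carries an amino group to the central carbon of the ketene end. No bond breaks. The drawn structures show the rest as changes of bond order. C6-C3 drops to a single bond. C6-N8 rises to a double bond, and N8 then carries a formal positive charge. C1-O4 drops to a single bond, and O4 then carries a formal negative charge. The labelled reaction is `N/[CH:3]=[C:6](/C[CH:5]=[C:1]=[O:4])[NH2:8]>>N[C@H:3]1[C:1]([O-:4])=[CH:5]C[C:6]1=[NH2+:8]`. At the saddle point the reacting atoms form a ring of five atoms.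

The saddle point and the minima on both sides of it were optimised at B3LYP-D3(BJ)/def2-SVP; each other level is a single point on those structures. A sceptic then asks three things. How high is the barrier at the geometry's own level? What do the other levels give for it? By how much does each of them move the number?

Before any energy, the convention: unless something else is named, an energy here is an electronic energy at B3LYP-D3(BJ)/def2-SVP in the gas phase, and a barrier is counted from the minimum at the reactant end of the path. For the ring closure the optimisation level yields an 8.5 kcal/mol barrier in electronic energy above the minimum at the reactant end of the path at B3LYP-D3(BJ)/def2-SVP in the gas phase. Next in line, the same step has a 9.9 kcal/mol barrier in electronic energy above the minimum at the reactant end of the path at B3LYP/def2-SVP//B3LYP-D3(BJ)/def2-SVP in the gas phase. Then comes a 12.8 kcal/mol barrier in electronic energy above the minimum at the reactant end of the path at M06-2X/def2-TZVP//B3LYP-D3(BJ)/def2-SVP in the gas phase. The fourth value is an 11.8 kcal/mol barrier in electronic energy above the minimum at the reactant end of the path at ωB97M-V/def2-TZVP//B3LYP-D3(BJ)/def2-SVP in the gas phase.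

Where does the product minimum lie against the reactant minimum? The geometry's own level has a reaction energy in electronic energy between the minima at the two ends of the path at B3LYP-D3(BJ)/def2-SVP in the gas phase that comes to 5.2 kcal/mol. The second level finds a reaction energy in electronic energy between the minima at the two ends of the path at B3LYP/def2-SVP//B3LYP-D3(BJ)/def2-SVP in the gas phase that comes to 6.5 kcal/mol. The third has a reaction energy in electronic energy between the minima at the two ends of the path at M06-2X/def2-TZVP//B3LYP-D3(BJ)/def2-SVP in the gas phase that comes to 10.0 kcal/mol. The fourth has a reaction energy in electronic energy between the minima at the two ends of the path at ωB97M-V/def2-TZVP//B3LYP-D3(BJ)/def2-SVP in the gas phase that comes to 7.8 kcal/mol.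

Now the shifts of the barrier, in the same sequence of levels. Going from B3LYP-D3(BJ)/def2-SVP to B3LYP/def2-SVP//B3LYP-D3(BJ)/def2-SVP, in electronic energy in the gas phase, raises the barrier, counted from the minimum at the reactant end of the path, by 1.4 kcal/mol. Going from B3LYP-D3(BJ)/def2-SVP to M06-2X/def2-TZVP//B3LYP-D3(BJ)/def2-SVP, in electronic energy in the gas phase, raises the barrier, counted from the minimum at the reactant end of the path, by 4.3 kcal/mol. Going from B3LYP-D3(BJ)/def2-SVP to ωB97M-V/def2-TZVP//B3LYP-D3(BJ)/def2-SVP, in electronic energy in the gas phase, raises the barrier, counted from the minimum at the reactant end of the path, by 3.3 kcal/mol.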